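The first thought on seeing the structures goes to the three-atom chain on the left and the carbon-carbon double bond beside it: `[CH2:7]=[O+:2][O-:6].CN(C)C(=O)[CH:9]=[CH2:4]>>CN(C)C(=O)[C@H:9]1[O:6][O:2][CH2:7][CH2:4]1`. The step drawn here, read from left to right, is a 1,3-dipolar cycloaddition of a carbonyl oxide to an alkene. Partner A is `[CH2:7]=[O+:2][O-:6]`, which bears O2, O6 and C7, and partner B is `[CH2:4]=[CH:9]C(=O)N(C)C`, which bears C4 and C9. The dimethylamide group stands on C9, and C4 is the methylene end of the double bond. The new bonds are C7-C4 and O6-C9. C7-O2 drops to a single bond, and C4-C9 drops to a single bond as well. The product `CN(C)C(=O)[C@@H]1CCOO1` is a five-membered ring with two adjacent oxygen atoms and the dimethylamide group on one ring carbon.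

The forecaster reasoned that the carbonyl oxide was a reactive and unstabilized dipole. It reasoned that such a dipole should face a low barrier above the separated molecules. The forecaster mistook C7 for the nucleophilic end of that dipole and O6 for its electrophilic end, whereas in a carbonyl oxide the terminal oxygen is the nucleophilic end and the carbon is the electrophilic end. It argued that the dimethylamide group would pull electron density out of the double bond by conjugation. That should leave C4 electron-poor, and that electron-poor carbon should attract the supposedly nucleophilic C7. The forecaster concluded that this attraction would govern the approach of the partners. C7-C4 should therefore be the short one of the two distances at the transition state. The amide was thought to stabilize C9 as a site with radical or cationic character, but the cationic part is mistaken, since this acceptor group stabilizes radical or anionic character on that carbon. Oxygen should attach there late, and O6-C9 should stay noticeably longer than C7-C4. The forecaster judged the addition to be strongly exothermic. It reasoned that two strong sigma bonds would replace a weak oxygen-centred interaction and a carbon-carbon pi bond. A dipole this reactive and an addition this exothermic should give an early transition state.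

The transition state is a saddle point with a single imaginary frequency of 149i cm-1. Heights come before distances here. Barriers are counted from the separated molecules; unless something else is named they are given in enthalpy, in the gas phase, at ωB97M-V/def2-TZVP//B3LYP-D3(BJ)/def2-SVP. The whole step carries a -68.0 kcal/mol reaction energy in enthalpy between the separate, relaxed molecules of the two sides at ωB97M-V/def2-TZVP//B3LYP-D3(BJ)/def2-SVP in the gas phase. The climb to the saddle point is a 4.3 kcal/mol barrier in enthalpy above the complex of the two partners at ωB97M-V/def2-TZVP//B3LYP-D3(BJ)/def2-SVP in the gas phase. For the same saddle point the calculation finds a -6.3 kcal/mol barrier in enthalpy above the separated molecules at ωB97M-V/def2-TZVP//B3LYP-D3(BJ)/def2-SVP in the gas phase. The blind forecast of 6.5 kcal/mol for the barrier in enthalpy above the separated molecules at ωB97M-V/def2-TZVP//B3LYP-D3(BJ)/def2-SVP in the gas phase was 12.8 kcal/mol too high. The minus sign means that the saddle point lies below the separated molecules, which first bind to a complex 10.6 kcal/mol below them.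

What is spent and what is returned at that geometry comes next. The electronic distortion energy of partner B at B3LYP-D3(BJ)/def2-SVP in the gas phase, 1.4 kcal/mol, is smaller than that of partner A, 2.6 kcal/mol. Against these costs stands an electronic interaction energy of -14.1 kcal/mol between the two distorted partners at the transition state at B3LYP-D3(BJ)/def2-SVP in the gas phase.

Now the distances at the transition state. For the carbon-carbon bond the optimised structure has C7-C4 measuring 2.48 Å at the transition state. The forecast of 2.15 Å for C7-C4 was 0.33 Å too short. The finished ring has C7-C4 measuring 1.54 Å at the product end of the path. For the carbon-oxygen bond the structure has O6-C9 measuring 2.49 Å at the transition state. The forecast of 2.45 Å for O6-C9 was 0.04 Å too short, which counts as a hit. The ring then carries O6-C9 measuring 1.43 Å at the product end of the path.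

Electronic structure is the remaining question. The charges are IAO charges and the bond orders are of Wiberg's kind, in the IAO basis, at B3LYP-D3(BJ)/def2-SVP. Between the frontier orbitals of the partners, the gap from the HOMO of partner B to the LUMO of partner A at B3LYP-D3(BJ)/def2-SVP, 4.0 eV, is smaller than the gap from the HOMO of partner A to the LUMO of partner B at B3LYP-D3(BJ)/def2-SVP, 5.7 eV. Charge passes between the partners at this point: partner B has given up 0.03 e of charge at the transition state, and partner A has taken up 0.03 e of charge at the transition state. The two new bonds show a C7-C4 bond order of 0.19 at the transition state and an O6-C9 bond order of 0.13. In the same structure the old bonds show a C7-O2 bond order of 1.46 and a C4-C9 bond order of 1.74. C7-C4 has made 19% of its change in bond order, and O6-C9 has made 14% of its change in bond order. On average the two forming bonds stand at 16% of their change in bond order. The structure has a synchronicity of 0.84 at the transition state. As for where the transition state lies on the path, the blind forecast that the transition state would be early holds: the transition state is early.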